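The forecaster thought at once of a geminal loss of hydrogen. I follow that thought from the drawing. The reactant is `O=C1[NH:5][CH2:4]CO1`, a ring of five atoms. C4 is a methylene carbon and sits next to N5. It carries H4a and H4b. In this step C4-H4a breaks. C4-H4b breaks. H4a-H4b forms. The products are `[H][H]` and `O=C1[NH+]=[C-]CO1`. The three reacting atoms make a ring of three at the transition state. I commit to that much and move on.

Now the reasoning toward the guesses. The forecaster reasoned that two strong bonds to hydrogen would have to give way while the new bond between the hydrogens was only partly made. It reasoned that the amino neighbour would help the emerging carbon lone pair only a little, so the barrier should stay high. The forecaster judged the product to be a high-energy species, so the transition state should look like the product. The forecaster pictured the two hydrogens already close to a real bond. It thought that the loss would be lopsided, with one hydrogen expected to be almost gone and H4b expected to be stretched but still recognizably attached.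

Now the calculation. I start with geometry. How do the three distances stand at the saddle point? The calculation gives lengths of 0.99 Å for H4a-H4b and 1.79 Å for C4-H4a and 1.23 Å for C4-H4b at the transition state. For reference, the starting structure has C4-H4a measuring 1.11 Å at the reactant end of the path and C4-H4b measuring 1.10 Å. On the two bonds from carbon, C4-H4b at the transition state, 1.23 Å, is shorter than C4-H4a, 1.79 Å. The motion across the top is a single imaginary frequency of 1089i cm-1.

Next, how far have the bonds changed? A convention comes in here: charges are IAO charges and bond orders are Wiberg bond orders in the IAO basis, at B3LYP-D3(BJ)/def2-SVP. With that fixed, on average the three forming and breaking bonds stand at 40% of their change in bond order at the transition state. The neighbour bond also takes part, and the calculation gives N5-C4 with a bond order of 1.27. As for the course of the path, the path has a single stage.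

Now I need energies. Another convention: energies are given in electronic energy at ωB97M-V/def2-TZVP//B3LYP-D3(BJ)/def2-SVP in the gas phase, unless something else is named, and a barrier is counted from the minimum at the reactant end of the path. The calculation gives an 86.4 kcal/mol barrier in electronic energy above the minimum at the reactant end of the path at ωB97M-V/def2-TZVP//B3LYP-D3(BJ)/def2-SVP in the gas phase. The other end of the path lies at a reaction energy of 62.5 kcal/mol in electronic energy between the minima at the two ends of the path at ωB97M-V/def2-TZVP//B3LYP-D3(BJ)/def2-SVP in the gas phase.

I go through the guesses one at a time. On the height of the climb: the blind forecast of 82.0 kcal/mol for the barrier in electronic energy above the minimum at the reactant end of the path at ωB97M-V/def2-TZVP//B3LYP-D3(BJ)/def2-SVP in the gas phase came out 4.4 kcal/mol too low. On the new bond between the hydrogens: the blind forecast of 0.95 Å for H4a-H4b at the transition state came out 0.04 Å too short, which counts as a hit. On the bond that holds H4b: the forecast of 1.45 Å for C4-H4b came out 0.22 Å too long. On where the saddle point sits: the blind forecast that the transition state would be late does not hold: the saddle point is early.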